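`CO/[CH:7]=[CH:1]/[CH2:2][SiH3:4]>>CO[C@H:7]([CH:1]=[CH2:2])[SiH3:4]`

`FC(F)(F)c1ccc(/[CH:7]=[CH:1]/[CH2:2][SiH3:4])cc1>>FC(F)(F)c1ccc([C@@H:7]([CH:1]=[CH2:2])[SiH3:4])cc1`

One class holds both reactions shown: taken from left to right as drawn, either one is a 1,3-silyl shift of an allylsilane.

The single change between the two: the group on C7, a methoxy group in the methoxy member and a 4-(trifluoromethyl)phenyl group in the 4-(trifluoromethyl)phenyl member. Note for later: on the left-hand side of each reaction stands the allylsilane, an open chain with the silyl group on C2 and a double bond between C1 and C7, drawn trans. On the right-hand side stands its isomer, with the silyl group on C7 and a terminal methylene at C2. In both members the right-hand side has a new bond, Si4-C7, and Si4-C2 is lost. C2-C1 rises to a double bond, and C1-C7 drops to a single bond. C7 ends up as a stereocentre, drawn with one configuration. Now the group: on both sides it stands on C7, an atom whose bonds change. In the methoxy member the oxygen is bonded directly to C7. In the 4-(trifluoromethyl)phenyl member a ring carbon is bonded to C7, and the trifluoromethyl group stands on the ring carbon opposite that one, away from the atoms whose bonds change.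

Only the medium changes; the reaction energies stay electronic and at B3LYP-D3(BJ)/def2-SVP; the same structures, those optimised in the gas phase, are used in both media; right-hand side less left-hand side, taken between the reactant and the product, each at its lowest located minimum: that is either member's reaction energy; reaction energies are ranked with their signs, the more negative being the lower, and not ranked at 1.0 kcal/mol or less apart.

The methoxy member has a reaction energy of 8.7 kcal/mol in the gas phase, the 4-(trifluoromethyl)phenyl member one of 6.5 kcal/mol: the 4-(trifluoromethyl)phenyl member is lower in reaction energy by 2.2 kcal/mol.

In a conductor-like polarizable continuum model of acetonitrile, 8.9 kcal/mol is computed as the reaction energy of the methoxy member, 6.6 kcal/mol as that of the 4-(trifluoromethyl)phenyl member, so that the 4-(trifluoromethyl)phenyl member lies 2.3 kcal/mol lower.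

Subtracting the methoxy member's reaction energy from the 4-(trifluoromethyl)phenyl member's gives the energy of a formal exchange: the 4-(trifluoromethyl)phenyl member's reaction forwards, the methoxy member's backwards.

On going from the gas phase to the conductor-like model of acetonitrile the reaction energy of the methoxy member shifts by +0.2 kcal/mol, the one of the 4-(trifluoromethyl)phenyl member by +0.1 kcal/mol; with its sign, the difference is -2.2 kcal/mol before and -2.3 kcal/mol after the change, 0.1 kcal/mol apart.

Within the class (241 counted pairs from 183 reactions), 0.2 kcal/mol is the median size of a difference's change, 0.1 kcal/mol that of a reaction energy's shift; in eight pairs out of ten the change is 0.5 kcal/mol or less; of 133 pairs with a lower member in the gas phase, that member is still the lower in the conductor-like model of acetonitrile in 122, the other one in none, and the call is too close in 11; this pair was itself counted.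

In the case of one more pair from this class, take the difference in the conductor-like model of acetonitrile to be its value in the gas phase: within 0.5 kcal/mol of that value eight times out of ten; the lower member stays the lower in 122 of 133 pairs that can be ranked; in this class one reaction energy alone shifts no more than a difference changes: 0.1 kcal/mol against 0.2 kcal/mol in the median; the 0.5 kcal/mol reflects how the differences scatter, not how accurate the continuum model is.

For this pair the rule is off by 0.1 kcal/mol, a miss within the 0.5 kcal/mol that covers eight pairs in ten; the 4-(trifluoromethyl)phenyl member stays the lower member, in the gas phase and in the conductor-like model of acetonitrile.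

How often such an estimate holds was counted on some computed cases of the class; for further cases it may hold less often.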